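The ring in which the bonds change holds six atoms at the saddle point of the step `CO[Si](OC)(OC)/[CH:8]=[CH:7]/[CH2:5][O:1][C:9]#[N:3]>>CO[Si](OC)(OC)[C@H:8]([CH:7]=[CH2:5])[N:3]=[C:9]=[O:1]`: N3, C9, O1, C5, C7 and C8. As drawn, from left to right, this step is a [3,3]-sigmatropic rearrangement of an allylic cyanate or thiocyanate to an isocyanate or isothiocyanate.

The reactant, `CO[Si](/[CH:8]=[CH:7]/[CH2:5][O:1][C:9]#[N:3])(OC)OC`, carries these six atoms as an open chain. One end of the chain is N3, the nitrogen of a cyano group whose carbon, C9, is bonded to the oxygen O1. O1 is bonded in turn to the methylene carbon C5, which bears two hydrogens. C5 is joined to C7, and C7 is double-bonded to C8, the other end of the chain. C7 and C8 each bear one hydrogen. C8 also bears a trimethoxysilyl group, a silicon atom with three methoxy groups, so silicon stands directly on one of the two carbons at the ends of the allyl unit, and the oxygens of the methoxy groups stand two bonds away from C8. C5, the carbon at the opposite end of that unit, bears hydrogens and the oxygen O1. As drawn, the silyl group and C5 stand trans across the C7-C8 double bond.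

The product, `[CH2:5]=[CH:7][C@H:8]([N:3]=[C:9]=[O:1])[Si](OC)(OC)OC`, is again an open chain of the same six atoms, now running C5, C7, C8, N3, C9, O1. One bond forms and one breaks: N3-C8 forms between the two ends of the reactant's chain, and O1-C5 breaks. Four bonds change their order in the same step. C9-O1 rises to a double bond, C5-C7 rises to a double bond, C7-C8 drops to a single bond, and N3-C9 goes from the triple bond of the cyano group to the double bond of the isocyanate group. In the product C8 is a saturated carbon bearing the silyl group, one hydrogen, the nitrogen N3 and the vinyl carbon C7. These are four different groups, so C8 is a stereocentre, and the product is drawn as one enantiomer. C5 is the methylene end of the vinyl group, and O1 is the terminal oxygen of the isocyanate group. The silyl group stays on C8 throughout.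

Counted from the minimum at the reactant end of the path, the energies are electronic, at B3LYP-D3(BJ)/def2-SVP in the gas phase; how far a bond has come is measured by the share made of its change in Wiberg bond order from end to end of the path. The barrier comes to 13.3 kcal/mol, the reaction energy to -26.9 kcal/mol. At the saddle point N3-C8 measures 2.50 Å (bond order 0.16) and O1-C5 measures 2.03 Å (bond order 0.34). On the mean the two forming and breaking bonds have come 38% of their way at the saddle point; the 162 steps of its class computed alike show a median of 38%, eight of ten between 34% and 41%: this step lies inside that span. Up to a reaction energy of -29.8 kcal/mol, their median, these steps make up the more downhill half, with saddle points at a median of 36%; the other half at 40%: in this class the bonds have come less far at the saddle points of the more downhill steps; this step is of the less downhill half. Its class beside two others computed alike, in the order of their median reaction energies; each gives that median and the median of how far the bonds have come at the saddle points: 67 steps of the kind a diimide reduction of an alkyne: -89.5 kcal/mol, 15%; this step's own class, 162 steps: -29.8 kcal/mol, 38%; 46 steps of the kind a 1,3-shift of a silyl group from nitrogen to oxygen: +9.2 kcal/mol, 51%. In this step's class the bonds have come within 4 points of the class's median in eight of ten or more of the steps: so much to allow for on a next step of the class; less far the more downhill that next step is.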